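Start with what is drawn. The ketone `C[C:4](c1cccc(OC(F)(F)F)c1)=[O:1]` has its carbonyl carbon C4 bonded to a methyl group and to the aryl ring, with O1 on the double bond. Its partner is `[BH3-:8][NH3+:6]`, which has H8 on boron B8 and H6 on nitrogen N6. The reaction as drawn is `[BH3-:8][NH3+:6].C[C:4](c1cccc(OC(F)(F)F)c1)=[O:1]>>[BH2:8][NH2:6].C[C@@H:4](c1cccc(OC(F)(F)F)c1)[OH:1]`. H8-C4 forms and B8-H8 breaks. H6-O1 forms and H6-N6 breaks.

The one change sits further off, on the ring position meta to the acetyl group. There the trifluoromethoxy member carries its named group, and the methyl member, `CC(=O)c1cccc(C)c1`, carries a methyl group.

The forecaster reasoned that anything stabilizing negative charge on the ketone would lower the barrier. It reasoned that a meta group would act through induction alone. The trifluoromethoxy group should pull electron density out of the ring and make C4 better able to accept hydride. The methyl group should push a little density toward C4 and make hydride attack less favourable. The forecaster expected the trifluoromethoxy member to have the lower barrier and guessed a figure for the gap.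

Throughout, barriers are counted from the complex of the two partners; unless something else is named they are given in electronic energy, in the gas phase, at ωB97M-V/def2-TZVP//B3LYP-D3(BJ)/def2-SVP. The blind forecast that the trifluoromethoxy member would have the lower barrier holds: the barrier in electronic energy above the complex of the two partners at ωB97M-V/def2-TZVP//B3LYP-D3(BJ)/def2-SVP in the gas phase for the trifluoromethoxy member, 17.6 kcal/mol, is lower than that for the methyl member, 19.0 kcal/mol. On the size of the gap, the blind forecast of 1.5 kcal/mol for the gap by which the trifluoromethoxy member would lie below the other, both barriers taken in electronic energy above the complex of the two partners at ωB97M-V/def2-TZVP//B3LYP-D3(BJ)/def2-SVP in the gas phase, came out 0.1 kcal/mol too large, which counts as a hit. Member against member, the barrier in electronic energy above the complex of the two partners at ωB97M-V/def2-TZVP//B3LYP-D3(BJ)/def2-SVP in the gas phase of the methyl member lies 1.4 kcal/mol above that of the trifluoromethoxy member.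

Now to the transition states, bond by bond. By bond order is meant the Wiberg bond order in the IAO basis, at B3LYP-D3(BJ)/def2-SVP. The pair to look at next carries the hydride: B8-H8 and H8-C4. At the transition state of the trifluoromethoxy member, B8-H8 and H8-C4 are about equally far along, and B8-H8 and H8-C4 are about equally far along at the transition state of the methyl member. Then comes the pair that carries the proton, H6-N6 and H6-O1. H6-O1 and H6-N6 are about equally far along at the transition state of the trifluoromethoxy member, and at the transition state of the methyl member, H6-O1 and H6-N6 are about equally far along.

With the two members side by side, the two members are about the same in the H6-O1 distance, the H8-C4 distance, the H6-N6 distance, the B8-H8 distance, the share of its change in bond order that H6-O1 has made, the share of its change in bond order that H8-C4 has made, the share of its change in bond order that H6-N6 has made and the share of its change in bond order that B8-H8 has made, all at the transition state. As for where the saddle point falls on the path, the transition state is early in both members. At the end of the step, the reaction energy in electronic energy between the minima at the two ends of the path at ωB97M-V/def2-TZVP//B3LYP-D3(BJ)/def2-SVP in the gas phase for the trifluoromethoxy member, -14.6 kcal/mol, and that for the methyl member, -13.8 kcal/mol, are about the same.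

A second pair of barriers closes the comparison. The trifluoromethoxy member has a barrier of 15.0 kcal/mol in electronic energy above the complex of the two partners at B3LYP-D3(BJ)/def2-SVP in the gas phase for the trifluoromethoxy member. The methyl member has a barrier of 16.7 kcal/mol in electronic energy above the complex of the two partners at B3LYP-D3(BJ)/def2-SVP in the gas phase for the methyl member.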